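The starting structure, `CCC(=O)/[CH:5]=[CH:1]/[O:7][CH2:4][CH:6]=[CH2:2]`, is an ether whose oxygen O7 links two carbon fragments. On one side O7 is bonded to C1, and C1 is joined by a double bond to C5. C5 carries the propanoyl group, whose carbonyl carbon is bonded directly to C5. On the other side O7 is bonded to C4, the methylene of an allyl group, and C4 is joined to C6, which is double-bonded to the terminal methylene C2. The allyl group carries no further substituent. Counted from C5 through C1, O7, C4 and C6 to C2, the chain holds six atoms, and its two ends, C5 and C2, are the atoms that meet.

The reaction is `CCC(=O)/[CH:5]=[CH:1]/[O:7][CH2:4][CH:6]=[CH2:2]>>CCC(=O)[C@H:5]([CH2:2][CH:6]=[CH2:4])[CH:1]=[O:7]`. C5-C2 forms and O7-C4 breaks. In the same step C1-O7 rises to a double bond, C4-C6 rises to a double bond, C5-C1 drops to a single bond and C6-C2 drops to a single bond. In the product C5 bears the propanoyl group, a formyl group made of C1 and O7, an allyl group made of C2, C6 and C4, and a hydrogen. These are four different groups, and C5 is a new stereocentre.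

Both paths make and break the same bonds, and they go by different names. At the transition state the reacting atoms form a ring of six atoms, a chair on one path and a boat on the other, and in both the propanoyl carbonyl group is s-cis to the reacting C5-C1 double bond. As drawn, the chair path leads to `[CH2:4]=[CH:6][CH2:2][C@H:5]([CH:1]=[O:7])C(=O)CC` and the boat path to `[CH2:4]=[CH:6][CH2:2][C@@H:5]([CH:1]=[O:7])C(=O)CC`, but these are mirror images, and each path gives both, since the reactant is achiral.

A blind forecast was made from the structures and the bonds that change, with no number in hand. From the structures one would expect the chair to keep the forming and breaking bonds staggered. One would also expect a boat to force the two terminal groups into eclipsing. The forecaster reasoned that the unsubstituted allyl fragment would give a boat nothing to make it competitive. It reasoned that the propanoyl group on C5 would act on both paths roughly equally, since the same group would be present in both transition states. The forecaster expected that the chair transition state would be the lower one, and it guessed a size for the gap to the boat.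

What follows is electronic energy at ωB97M-V/def2-TZVP on geometries from B3LYP-D3(BJ)/def2-SVP in the gas phase wherever nothing else is named, with each barrier counted from the reactant at its lowest located minimum. On the two barriers, the blind forecast that the chair path would have the lower barrier holds: the barrier in electronic energy above the reactant at its lowest located minimum at ωB97M-V/def2-TZVP//B3LYP-D3(BJ)/def2-SVP in the gas phase on the chair path, 35.0 kcal/mol, is lower than that on the boat path, 38.3 kcal/mol. The blind forecast of 4.0 kcal/mol for the gap by which the chair path would lie below the other, both barriers taken in electronic energy above the reactant at its lowest located minimum at ωB97M-V/def2-TZVP//B3LYP-D3(BJ)/def2-SVP in the gas phase, came out 0.7 kcal/mol too large, which counts as a hit.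

The geometries of the two transition states come next. Take the chair path: the optimised structure has C5-C2 at 2.37 Å and O7-C4 at 1.95 Å at the chair transition state. Bond orders are Wiberg bond orders in the IAO basis, at B3LYP-D3(BJ)/def2-SVP. Here at the chair transition state, C5-C2 is less advanced than O7-C4. On the boat path the corresponding saddle point shows C5-C2 at 2.41 Å and O7-C4 at 2.01 Å at the boat transition state. There, at the boat transition state, O7-C4 is further along than C5-C2.

At the fork, the chair path is favoured over the boat path, of the paths computed. As to the gap, the barrier in electronic energy above the reactant at its lowest located minimum at ωB97M-V/def2-TZVP//B3LYP-D3(BJ)/def2-SVP in the gas phase of the boat path lies 3.3 kcal/mol above that of the chair path.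

What separates the two saddle points? For the forming bond, C5-C2 at the chair transition state, 2.37 Å, is shorter than that bond at the boat transition state, 2.41 Å. For the breaking bond, O7-C4 at the boat transition state, 2.01 Å, is longer than that bond at the chair transition state, 1.95 Å. How far have the two bonds come on each path? The mean share of their change in bond order that the two forming and breaking bonds have made at the chair transition state, 42%, and that at the boat transition state, 45%, are about the same. And how evenly do they move? The synchronicity at the boat transition state, 0.62, is smaller than that at the chair transition state, 0.68. Where do the saddle points stand between reactant and product? The transition state is central in both paths. How do the two products compare? The reaction energy in electronic energy between the separate, relaxed molecules of the two sides at ωB97M-V/def2-TZVP//B3LYP-D3(BJ)/def2-SVP in the gas phase on the chair path, -12.3 kcal/mol, and that on the boat path, -12.3 kcal/mol, are about the same. Finally, the barrier in electronic energy above the reactant at its lowest located minimum at B3LYP-D3(BJ)/def2-SVP in the gas phase on the boat path, 32.4 kcal/mol, is higher than that on the chair path, 30.7 kcal/mol.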